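Bonds to track in `C[C:6]1=[CH:2][CH2:3][CH2:10][CH:5]=[C:7]1c1cccnc1.[CH:9]#[CH:8]>>C[c:6]1[cH:2][cH:3][cH:10][cH:5][c:7]1-c1cccnc1.[CH2:9]=[CH2:8]`: H3-C9 and H10-C8 form, H3-C3 and C10-H10 break. As drawn, from left to right, this step is a transfer of two hydrogens from a cyclohexadiene to an alkyne, drawn as one step. Reading the drawing: the six-membered ring carries a methyl group on C6 and a pyridine ring on C7. C3 and C10 are neighbours, and each is a ring methylene on the left. H3 leaves C3 and ends on C9; H10 leaves C10 and ends on C8. So each alkyne carbon picks up one hydrogen, and C9-C8, triple on the left, is double on the right. C3-C10 gains double-bond character, and the ring comes out as a benzene ring that still holds both substituents.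

Open questions for later me: how high is the saddle point of this step? And what does "the barrier" stand for: which kind of energy, counted from which zero?

Convention before any number: what follows is electronic energy at ωB97M-V/def2-TZVP on geometries from B3LYP-D3(BJ)/def2-SVP in the gas phase, with each barrier counted from the separated molecules, wherever nothing else is named. On that footing the calculation finds a barrier of 34.3 kcal/mol at ωB97M-V/def2-TZVP//B3LYP-D3(BJ)/def2-SVP in the gas phase, in electronic energy, above the separated molecules.

Now up the ladder of energy kinds. Zero-point energy is the vibrational energy that a molecule retains in its lowest vibrational state. The next rung is a barrier of 31.6 kcal/mol at ωB97M-V/def2-TZVP//B3LYP-D3(BJ)/def2-SVP in the gas phase, in electronic energy with zero-point energy, above the separated molecules. At B3LYP-D3(BJ)/def2-SVP in the gas phase, electronic energy with zero-point energy in place of electronic energy lowers the barrier, counted from the separated molecules, by 2.7 kcal/mol. Enthalpy comes next, with a barrier of 30.8 kcal/mol at ωB97M-V/def2-TZVP//B3LYP-D3(BJ)/def2-SVP in the gas phase, in enthalpy, above the separated molecules. At B3LYP-D3(BJ)/def2-SVP in the gas phase, enthalpy in place of electronic energy lowers the barrier, counted from the separated molecules, by 3.5 kcal/mol. The rung above it carries a barrier of 41.3 kcal/mol at ωB97M-V/def2-TZVP//B3LYP-D3(BJ)/def2-SVP in the gas phase, in free energy (harmonic, 1 atm), above the separated molecules. Treating the low modes separately brings a barrier of 41.8 kcal/mol at ωB97M-V/def2-TZVP//B3LYP-D3(BJ)/def2-SVP in the gas phase, in free energy (low modes after Grimme, 1 atm), above the separated molecules. Then the standard state: the calculation arrives at a barrier of 39.9 kcal/mol at ωB97M-V/def2-TZVP//B3LYP-D3(BJ)/def2-SVP in the gas phase, in free energy (low modes after Grimme, 1 M), above the separated molecules. Its harmonic counterpart is a barrier of 39.4 kcal/mol at ωB97M-V/def2-TZVP//B3LYP-D3(BJ)/def2-SVP in the gas phase, in free energy (harmonic, 1 M), above the separated molecules.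

Now the zero. Everything so far counts from the separated molecules. The two partners also form a complex at the reactant end of the path, and that minimum is a starting point of its own. How far apart do the two zeros lie? Counted from the complex of the two partners the barrier in electronic energy at B3LYP-D3(BJ)/def2-SVP in the gas phase is 3.9 kcal/mol higher than counted from the separated molecules. One caution: in a basis of this size each partner borrows the other's basis functions once the two are close, which lowers the complex and the transition state by a few kcal/mol against the separated molecules (basis-set superposition).

The calculation places the saddle point at a barrier of 37.0 kcal/mol at ωB97M-V/def2-TZVP//B3LYP-D3(BJ)/def2-SVP in the gas phase, in electronic energy, above the complex of the two partners. On that same zero, the free-energy count stands at a barrier of 35.3 kcal/mol at ωB97M-V/def2-TZVP//B3LYP-D3(BJ)/def2-SVP in the gas phase, in free energy (low modes after Grimme, 1 M), above the complex of the two partners.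

Where does the step lead?

The step ends on a reaction energy of -50.7 kcal/mol at ωB97M-V/def2-TZVP//B3LYP-D3(BJ)/def2-SVP in the gas phase, in electronic energy, between the minima at the two ends of the path. The same path also shows a reaction energy of -55.5 kcal/mol at B3LYP-D3(BJ)/def2-SVP in the gas phase, in electronic energy, between the minima at the two ends of the path.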